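Question: how high is the barrier of this step, how long are the two forming bonds at the transition state, and where on the path does that transition state stand?

The forecaster saw the structures, the bonds that change, the level, the medium and what was asked; every number of the calculation stayed hidden from it. The step as drawn runs `C[C:1](C)=[S+:6][O-:3].COC(OC)[C:8]#[CH:2]>>COC(OC)[C:8]1=[CH:2][O:3][S:6][C:1]1(C)C`. As drawn, from left to right, this step is a 1,3-dipolar cycloaddition of a sulfine (a thiocarbonyl oxide) to an alkyne. Partner A is `C[C:1](C)=[S+:6][O-:3]`, which bears C1, O3 and S6, and partner B is `[CH:2]#[C:8]C(OC)OC`, which bears C2 and C8.

In partner A, C1 carries two methyl groups and a double bond to S6, and S6 bears O3; the drawing puts the formal positive charge on S6 and the formal negative charge on O3. In partner B, a triple bond joins the terminal carbon C2 to C8, and C8 bears the carbon with the two methoxy groups. Two bonds form, C1-C8 and O3-C2. C1-S6 drops to a single bond, and C8-C2 is a double bond in the product. The product has a five-membered ring of C1, C8, C2, O3 and S6, with the two methyl groups still on C1.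

From these structures the forecaster reasoned that the alkyne would be only weakly activated by the acetal group on C8. It reasoned that the linear triple bond would have to bend on the way to the ring. The forecaster argued that partner A would give up its stabilizing charge separation. The forecaster concluded that these costs would set the height of the barrier above the complex of the two partners. The forecaster thought the C1-C8 contact would be the harder one to make, with two methyl groups meeting the carbon that bears the acetal group. The O3-C2 contact would involve the bare terminal carbon. The forecaster expected O3-C2 to be the shorter of the forming bonds at the saddle point, and C1-C8 should be the longer. The transition state should stand in the middle of the path.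

The calculation locates a saddle point with a single imaginary frequency of 446i cm-1, and the path runs in one stage. The optimised structure has C1-C8 at 2.33 Å at the transition state. The forecast of 2.35 Å for C1-C8 was 0.02 Å too long, which counts as a hit. For the contact at the terminal carbon, the same structure has O3-C2 at 2.04 Å. The forecast of 2.05 Å for O3-C2 was 0.01 Å too long, which counts as a hit. The ring of the product has C1-C8 at 1.53 Å at the product end of the path and O3-C2 at 1.35 Å. Of the stretching of the two forming bonds in the imaginary mode, C1-C8 makes up 48%.

By bond order is meant the Wiberg bond order in the IAO basis, by charge the IAO charge, at B3LYP-D3(BJ)/def2-SVP. How far have the bonds come by the saddle point? The forming bonds show C1-C8 with a bond order of 0.30 at the transition state and O3-C2 with a bond order of 0.35. Inside the partners the calculation has C1-S6 with a bond order of 1.32, C8-C2 with a bond order of 2.46 and S6-O3 with a bond order of 1.12. Against the two ends of the path, C1-C8 has made 30% of its change in bond order, and O3-C2 has made 31% of its change in bond order. O3-C2 and C1-C8 are about equally far along at the transition state. The two forming bonds have made 31% of their change in bond order on average at the transition state. The blind forecast that the transition state would be central does not hold: this is an early transition state.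

Next come the charges on the four ring atoms that meet. The oxygen end has -0.82 e on O3 at the reactant end of the path and -0.68 e on O3 at the transition state. The terminal alkyne carbon has -0.19 e on C2 at the reactant end of the path and -0.11 e on C2 at the transition state. At the other contact the calculation has -0.16 e on C1 at the reactant end of the path and -0.08 e on C1 at the transition state, and its alkyne carbon has -0.07 e on C8 at the reactant end of the path and -0.13 e on C8 at the transition state. Across the pair, the saddle point has a net charge of 0.02 e on partner A at the transition state and a net charge of -0.02 e on partner B at the transition state.

Turning to the energies, energies are given in electronic energy at ωB97M-V/def2-TZVP//B3LYP-D3(BJ)/def2-SVP in the gas phase, unless something else is named, and a barrier is counted from the complex of the two partners. On the way to the saddle point, the 15.1 kcal/mol of electronic energy to distort partner A, the 11.5 kcal/mol of electronic energy to distort partner B and the electronic interaction energy of -15.6 kcal/mol between them add up to the barrier of 11.0 kcal/mol in electronic energy above the separated molecules at B3LYP-D3(BJ)/def2-SVP in the gas phase. The electronic distortion energy of partner B at B3LYP-D3(BJ)/def2-SVP in the gas phase, 11.5 kcal/mol, is smaller than that of partner A, 15.1 kcal/mol. The same saddle point carries a barrier in electronic energy above the complex of the two partners at B3LYP-D3(BJ)/def2-SVP in the gas phase that comes to 21.5 kcal/mol. The depth of the complex is no sharp number here: in a double-zeta basis close partners borrow each other's basis functions, and that lowers both the complex and the transition state by a few kcal/mol against the separated molecules. Going from the gas phase to the SMD (solvation model based on density) continuum model of acetonitrile at B3LYP-D3(BJ)/def2-SVP, in electronic energy, raises the barrier, counted from the separated molecules, by 3.7 kcal/mol. Going from the gas phase to the SMD (solvation model based on density) continuum model of toluene at B3LYP-D3(BJ)/def2-SVP, in electronic energy, raises the barrier, counted from the separated molecules, by 2.2 kcal/mol. Over the whole step, the calculation has a reaction energy in electronic energy between the minima at the two ends of the path at ωB97M-V/def2-TZVP//B3LYP-D3(BJ)/def2-SVP in the gas phase that comes to -42.7 kcal/mol. On the barrier itself, the calculation has a barrier in electronic energy above the complex of the two partners at ωB97M-V/def2-TZVP//B3LYP-D3(BJ)/def2-SVP in the gas phase that comes to 29.0 kcal/mol. The blind forecast of 22.0 kcal/mol for the barrier in electronic energy above the complex of the two partners at ωB97M-V/def2-TZVP//B3LYP-D3(BJ)/def2-SVP in the gas phase was 7.0 kcal/mol too low.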